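`[CH:5]#[N+:4][NH-:9].CCC[C:2]1=[CH:8]CCCC1`

A propyl chain sits on C2 of the alkene `CCC[C:2]1=[CH:8]CCCC1`, and C8, the other end of its double bond, carries one hydrogen; both carbons belong to a six-membered ring. In `[CH:5]#[N+:4][NH-:9]`, the end atoms C5 and N9 each carry one hydrogen, with N4 between them. The step as drawn is `[CH:5]#[N+:4][NH-:9].CCC[C:2]1=[CH:8]CCCC1>>CCC[C@:2]12CCCC[C@H:8]1[NH:9][N:4]=[CH:5]2`. As drawn, from left to right, this step is a 1,3-dipolar cycloaddition of a nitrile imine to an alkene. N4 bears a formal plus charge and N9 a formal minus charge, and the product drawing shows neither charge. Two bonds form: C5-C2 joins the carbon end of the nitrile imine to the alkene carbon with the propyl chain, and N9-C8 joins its nitrogen end to the alkene carbon with the hydrogen. C2-C8 drops to a single bond. C5-N4, triple as drawn in the nitrile imine, is double in the product. A five-membered ring of C2, C5, N4, N9 and C8 closes onto the six-membered ring, and the two rings share C2 and C8. C2 ends up with four carbon neighbours: the propyl chain, C5, C8 and a ring methylene. The product drawing fixes the configuration at both C2 and C8. One level serves throughout, B3LYP-D3(BJ)/def2-SVP, and the energies are electronic; a barrier is counted from the separated molecules; a solvent model enters by single points alone, on the geometries optimised in the gas phase. The barrier of this step is 7.8 kcal/mol in the gas phase, 9.4 kcal/mol in a conductor-like polarizable continuum model of toluene: the change of medium shifts the barrier by +1.6 kcal/mol. Among the steps counted for the class, 217 in all, the same change of medium shifts the barrier by +1.2 kcal/mol in the median, and by +0.8 kcal/mol to +1.7 kcal/mol in eight of ten; this step, itself counted, lies within that span. For a further step that belongs to this class, its barrier in the gas phase plus 1.2 kcal/mol stands for the one in the conductor-like model of toluene; the margin on that is 0.5 kcal/mol, the farthest that the span runs from its median; such a margin leaves the continuum model's own error aside. On the present step 7.8 kcal/mol plus 1.2 kcal/mol comes out at 9.0 kcal/mol, while the conductor-like model of toluene gives 9.4 kcal/mol, so that 0.4 kcal/mol lies between the two, inside the margin; with nothing added the gap would be 1.6 kcal/mol.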